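The ring of atoms in which the bonds change has six members at the saddle point of the step `CS/[CH:4]=[CH:8]/[CH:5]=[CH2:7].COC(OC)[CH:9]=[O:3]>>COC(OC)[C@@H:9]1[CH2:7][CH:5]=[CH:8][C@H:4](SC)[O:3]1`. Its atoms are C4, C8, C5, C7, C9 and O3. As drawn, from left to right, this step is a hetero-Diels-Alder reaction of a diene with a heterodienophile.

Which bonds change? In `[CH2:7]=[CH:5]/[CH:8]=[CH:4]/SC`, C7 is the methylene end of the chain and C4 is the end that carries the methylsulfanyl group. In `COC([CH:9]=[O:3])OC`, C9 is the carbonyl carbon, O3 is its oxygen, and the dimethoxymethyl group stands on C9. C7-C9 forms and C4-O3 forms, and these two new bonds close the product ring. C5-C8 rises to a double bond. C7-C5 drops to a single bond, C8-C4 drops to a single bond, and C9-O3 drops to a single bond. The saddle point is endo, with dimethoxymethyl as the reference group.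

How high is this saddle point? The setting, unless another is named: electronic energy, B3LYP-D3(BJ)/def2-SVP, the gas phase, with a barrier measured from the separated molecules. The saddle point and the minima on both sides were optimised at B3LYP-D3(BJ)/def2-SVP, and every other level here is a single point on those geometries. The optimised structures give a barrier that comes to 12.2 kcal/mol in electronic energy above the separated molecules at B3LYP-D3(BJ)/def2-SVP in the gas phase.

What do the single points give for the same step? Exchanging the basis set, the calculation yields a barrier that comes to 11.4 kcal/mol in electronic energy above the separated molecules at B3LYP-D3(BJ)/6-31G(d)//B3LYP-D3(BJ)/def2-SVP in the gas phase. Exchanging the density functional, it yields a barrier that comes to 15.8 kcal/mol in electronic energy above the separated molecules at ωB97X-D/def2-SVP//B3LYP-D3(BJ)/def2-SVP in the gas phase.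

What about the energy of the whole reaction? The optimised structures come with a -30.8 kcal/mol reaction energy in electronic energy between the separate, relaxed molecules of the two sides at B3LYP-D3(BJ)/def2-SVP in the gas phase. The single point with the other basis set brings a -30.4 kcal/mol reaction energy in electronic energy between the separate, relaxed molecules of the two sides at B3LYP-D3(BJ)/6-31G(d)//B3LYP-D3(BJ)/def2-SVP in the gas phase. The single point with the other density functional brings a -36.4 kcal/mol reaction energy in electronic energy between the separate, relaxed molecules of the two sides at ωB97X-D/def2-SVP//B3LYP-D3(BJ)/def2-SVP in the gas phase.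

How far does each barrier lie from that of the geometry's own level? Take the basis set again: going from B3LYP-D3(BJ)/def2-SVP to B3LYP-D3(BJ)/6-31G(d)//B3LYP-D3(BJ)/def2-SVP, in electronic energy in the gas phase, moves the barrier, counted from the separated molecules, by 0.8 kcal/mol: the two values count as about the same. Then, for the other density functional, going from B3LYP-D3(BJ)/def2-SVP to ωB97X-D/def2-SVP//B3LYP-D3(BJ)/def2-SVP, in electronic energy in the gas phase, raises the barrier, counted from the separated molecules, by 3.6 kcal/mol.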